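`C/[CH:9]=[CH:7]\[CH:2]=[CH2:6].O=C[CH:4]=[CH2:1]`

The ring to watch has six atoms, C9, C7, C2, C6, C4 and C1, in the reaction `C/[CH:9]=[CH:7]\[CH:2]=[CH2:6].O=C[CH:4]=[CH2:1]>>C[C@H:9]1[CH:7]=[CH:2][CH2:6][C@@H:4](C=O)[CH2:1]1`. The diene is an open chain of five carbons: C6 is its methylene end, double-bonded to C2; C2 is joined by a single bond to C7; C7 is double-bonded to C9; and C9 carries a methyl group, drawn on the same side of that double bond as C2. The dienophile is a three-carbon aldehyde: C1 is a methylene end, double-bonded to C4, and C4 carries the formyl group. The formyl group stands s-cis on C4, and the path is the exo one. C6-C4 forms and C9-C1 forms, joining the two molecules. C4-C1, C6-C2 and C7-C9 each drop to a single bond, and C2-C7 rises to a double bond. What is new in the product is a ring of six carbons, with the methyl group on C9 and the formyl group on C4. 50 reactions that we have computed ourselves make up a card (the numbers of one class's reactions, counted together) of this reaction's class: each is, as drawn, a Diels-Alder reaction; they all pair itaconic anhydride or a monosubstituted alkene with a 1-substituted or 2-substituted open-chain diene, or a 1,1-disubstituted alkene with a 2-substituted one; for each the path counted is the one that puts the dienophile's carbonyl group on its double bond exo (away from the diene's inner carbons) and places the carbon that bears it 1,3 to the diene's substituted carbon on the new ring. Energies are electronic energies at ωB97M-V/def2-TZVP//B3LYP-D3(BJ)/def2-SVP in the gas phase; a barrier counts from the separated molecules. The card's median barrier is 16.7 kcal/mol, and eight of ten of its barriers lie between 15.3 kcal/mol and 22.0 kcal/mol. With each member left out in turn, the median of the others misses its barrier by 2.0 kcal/mol on the mean and comes within two kcal/mol for 72% of them. Estimated from the other members alone, this reaction's barrier is 16.7 kcal/mol. The calculation on this reaction itself puts the barrier at 22.3 kcal/mol. Among the card's barriers this one lies over the upper end of the span that holds eight of ten. The estimate is 5.6 kcal/mol too low; this miss is larger than the card's mean error, 2.0 kcal/mol. For the two forming bonds the card keeps two counts: one of the shorter and one of the longer in each reaction; at the saddle point, the shorter forming bond (C9-C1 here) measures 2.05 Å to 2.13 Å in eight of ten of the card's reactions, 2.10 Å by the card's estimate and 2.09 Å in the calculation; the longer forming bond (C6-C4 here) measures 2.39 Å to 2.50 Å in eight of ten of the card's reactions, 2.45 Å by the card's estimate and 2.48 Å in the calculation.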